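The forecaster could see the structures, the bonds that change, the level and the medium; it could see no number of the calculation. The drawing is `C(F)(F)(c1ccn2c(-c3ccn[c:8](n3)[Cl:3])cnc2n1)F.c1cc[n-:5]n1>>c1nc2n(ccc(n2)C(F)(F)F)c1-c1n[c:8](-[n:5]2nccc2)ncc1.[Cl-:3]`. In kind, the step is an attack by an anion at an aromatic carbon that bears a halogen. The pyrimidine ring bears Cl3 on C8 and, on another ring carbon, a fused bicyclic group with a trifluoromethyl group. N5 of the pyrazolide carries the negative charge as drawn. C8-N5 forms, C8-Cl3 breaks, and Cl3 leaves as chloride.

The forecaster reasoned that both ring nitrogens flanking C8 would be able to carry the incoming negative charge. It argued that the fused group with its trifluoromethyl substituent should help to spread that charge. The anion and the substrate were expected to bind strongly to each other, and that binding should be partly given up as the anion moves over C8. The forecaster judged the pyrazolide a stabilised anion and only a moderate nucleophile. Chloride was expected to be a far more stable anion, so the step should run clearly downhill, and that should bring the barrier down. The forecaster expected a downhill step to give an early transition state. The forming C8-N5 bond should therefore be long there, well above a normal single bond. The C8-Cl3 bond should be clearly stretched, and chloride should not yet have substantially departed.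

A neural network potential named OrbMol v2 produced the structures and energies. Gas-phase electronic energy is meant, counted from the complex of both partners. The climb comes first. The step carries a barrier of 10.2 kcal/mol; the blind guess of 8.0 kcal/mol for the barrier ended up 2.2 kcal/mol too low. Next comes a -28.4 kcal/mol reaction energy from one end of the path to the other, the products lying together as one complex. The start is one located arrangement of the partners, in one conformer, which need not be the lowest.

Now for the two bonds themselves. Turning to them, GFN2-xTB supplied both the charges and the Wiberg bond orders. The saddle point shows a C8-N5 bond order of 0.35 at the transition state and a C8-Cl3 bond order of 0.93.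

The lengths give the other view of the same two bonds. For the bond that forms, the calculation yields C8-N5 at 1.42 Å at the end of the path. Beside it stands C8-N5 at 2.06 Å in the transition state, and the guess of 1.98 Å for C8-N5 turned out 0.08 Å too short. On the chlorine side, the computed structure has a C8-Cl3 separation of 1.75 Å at the path's start. C8-Cl3 at 1.77 Å at the saddle point completes the pair. The forecast of 1.87 Å for C8-Cl3 ended up 0.10 Å too long. The potential approximates ωB97M-V with def2-TZVPD. The energy of the saddle point was lowered by three tenths of a kcal/mol, to match DFT on steps of this kind.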